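`C[C:6]1=[CH:7]C=[C:8]([N+](=O)[O-])[CH2:1][CH2:10]1.N#C/[CH:3]=[CH:5]\C#N`

Four bonds carry this case. H1-C3 and H10-C5 have to be made, and H1-C1 and C10-H10 have to be broken, in the reaction as drawn: `C[C:6]1=[CH:7]C=[C:8]([N+](=O)[O-])[CH2:1][CH2:10]1.N#C/[CH:3]=[CH:5]\C#N>>C[c:6]1[cH:7]c[c:8]([N+](=O)[O-])[cH:1][cH:10]1.N#C[CH2:3][CH2:5]C#N`. The step drawn here, read from left to right, is a transfer of two hydrogens from a dihydroarene to an alkene, drawn as one step.

The dihydroarene is a six-membered ring that bears a methyl group and a nitro group. The methyl group stands on C6 and the nitro group on C8. C1 and C10 are neighbours in the ring, and each holds the hydrogen that has to leave: H1 on C1, H10 on C10. C1 is also bonded to C8, and C10 to C6, so the two carbons that give up hydrogen lie between the two substituted ring positions. The partner is an alkene with a cyano group on each of its carbons, C3 and C5, and these two carbons are double-bonded to one another as drawn. H1 has to arrive on C3 and H10 on C5, so each alkene carbon takes one hydrogen and C3-C5 drops to a single bond. The ring itself becomes the arene drawn on the right, with the methyl and nitro groups still on C6 and C8.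

The drawing names the bonds and leaves the course of the reaction open, and what follows stays with this one pair of molecules. The setting, unless another is named: electronic energy, B3LYP-D3(BJ)/def2-SVP, the gas phase, with a barrier measured from the complex of the two partners. By bond order is meant the Wiberg bond order in the IAO basis.

The atoms to look at are H1 and H10, with their distances to the ring carbons C1 and C10 and to the alkene carbons C3 and C5: once 23% of the stretch of the path in which the bonds change lies behind, the electronic energy at B3LYP-D3(BJ)/def2-SVP in the gas phase has come to 24.9 kcal/mol above the complex of the two partners; H1-C3 measures 1.77 Å (bond order 0.09), H10-C5 measures 1.77 Å (0.10), H1-C1 measures 1.11 Å (0.83), C10-H10 measures 1.12 Å (0.82).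

Where does the transition state lie? The transition state is reached at 49% of the stretch of the path in which the bonds change. The climb to it comes out as a barrier of 34.7 kcal/mol in electronic energy above the complex of the two partners at B3LYP-D3(BJ)/def2-SVP in the gas phase. Beside it stands a barrier of 42.2 kcal/mol in electronic energy above the complex of the two partners at ωB97M-V/def2-TZVP//B3LYP-D3(BJ)/def2-SVP in the gas phase. How far have the four bonds come at that point? The four forming and breaking bonds have made 41% of their change in bond order at the transition state, on average: by that measure (under 40% early, over 60% late) it is central; where it lies on the way, in per cent of the stretch, is another measure.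

Do H10-C5 and H1-C3 change one after the other or as a pair? Along the path H10-C5 and H1-C3 change together. And the two bonds that break, C10-H10 and H1-C1? Along the path C10-H10 and H1-C1 change together. Which of H10-C5 and H1-C3 stands further along at the transition state? H10-C5 and H1-C3 are about equally far along at the transition state. And which of C10-H10 and H1-C1? At the transition state, C10-H10 and H1-C1 are about equally far along. The path has a single stage.

Beyond the transition state, the atoms to look at are C3 and C5, the two that receive H1 and H10: once 95% of the stretch of the path in which the bonds change lies behind, the electronic energy at B3LYP-D3(BJ)/def2-SVP in the gas phase has come to 7.3 kcal/mol below the complex of the two partners; H1-C3 measures 1.09 Å (bond order 0.86), H10-C5 measures 1.09 Å (0.86), H1-C1 measures 1.84 Å (0.05), C10-H10 measures 1.85 Å (0.05). At 95% of that stretch the path is not yet at its end: the energy there lies 23.9 kcal/mol above the minimum at the product end of the path. The calculation finds a reaction energy of -31.2 kcal/mol in electronic energy between the minima at the two ends of the path at B3LYP-D3(BJ)/def2-SVP in the gas phase.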